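`FC(F)(F)c1cccc([CH2:9][OH:8])c1.C/[CH:2]=[N:5]/C>>FC(F)(F)c1cccc([CH:9]=[O:8])c1.C[CH2:2][NH:5]C`

`FC(F)[CH2:9][OH:8].C/[CH:2]=[N:5]/C>>FC(F)[CH:9]=[O:8].C[CH2:2][NH:5]C`

Taken from left to right as drawn, the one reaction is an uncatalysed transfer of two hydrogens from an alcohol to an imine and so is the other.

Note to self on this pair. Both reactions have the same imine on the left-hand side and the same amine on the right-hand side, and the reacting atoms carry the same labels in both. The imine has a double bond between C2 and N5, with a methyl group on each of these atoms. The other molecule on the left, in the 3-(trifluoromethyl)phenyl member and in the difluoromethyl member alike, is an alcohol: O8 on C9, H8 on O8, H9 on C9. The other molecule on the right is an aldehyde in each member.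

Two bonds are new on the right-hand side: H9-C2 and H8-N5. Two are gone: H9-C9 and O8-H8. C9-O8 rises to a double bond, and C2-N5 drops to a single bond.

The one thing changed from member to member is the group on C9. In the 3-(trifluoromethyl)phenyl member it is a benzene ring bonded to C9 through one ring carbon, with the trifluoromethyl group meta to that carbon. In the difluoromethyl member it is one carbon bonded to C9, carrying two fluorines and a hydrogen. On both sides of each reaction this group stands directly on C9, an atom whose bonds change. C2 and N5 belong to the other molecule, on the left and on the right.

The four reaction energies are electronic energies, computed for the gas phase; right-hand side less left-hand side, taken between the separate, relaxed molecules of the two sides: that is either member's reaction energy; which member has the lower, that is the more negative, reaction energy is said only for differences above 1.0 kcal/mol; the same structures, those optimised at B3LYP-D3(BJ)/def2-SVP, are used at both levels.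

At B3LYP-D3(BJ)/def2-SVP the reaction energy of the 3-(trifluoromethyl)phenyl member is -7.8 kcal/mol and that of the difluoromethyl member 4.0 kcal/mol; the 3-(trifluoromethyl)phenyl member's reaction energy is the lower of the two, by 11.8 kcal/mol.

The 3-(trifluoromethyl)phenyl member has a reaction energy of -6.3 kcal/mol at B3LYP-D3(BJ)/def2-TZVP, the difluoromethyl member one of 5.2 kcal/mol, so that the 3-(trifluoromethyl)phenyl member lies 11.5 kcal/mol lower.

The difference, the difluoromethyl member's reaction energy less the 3-(trifluoromethyl)phenyl member's, is what a formal exchange would cost or give: the difluoromethyl member's reaction forwards together with the 3-(trifluoromethyl)phenyl member's backwards.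

The step from B3LYP-D3(BJ)/def2-SVP to B3LYP-D3(BJ)/def2-TZVP changes the reaction energy of the 3-(trifluoromethyl)phenyl member by +1.5 kcal/mol and that of the difluoromethyl member by +1.2 kcal/mol; the difference reads +11.8 kcal/mol at B3LYP-D3(BJ)/def2-SVP and +11.5 kcal/mol at B3LYP-D3(BJ)/def2-TZVP and so changes by 0.3 kcal/mol.

The count for this class covers 166 pairs built from 154 reactions: one reaction energy shifts by 2.0 kcal/mol and a pair's difference by 0.3 kcal/mol (median sizes); in eight pairs out of ten the difference changes by 0.7 kcal/mol at most; a lower member can be named at B3LYP-D3(BJ)/def2-SVP in 111 pairs: at B3LYP-D3(BJ)/def2-TZVP the same member is lower in 110, the other in none, and the call is too close in 1; this pair is part of that count.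

Looking ahead to the next pair of this class, take the difference as it stands at B3LYP-D3(BJ)/def2-SVP and use that value at B3LYP-D3(BJ)/def2-TZVP: eight pairs out of ten stay within 0.7 kcal/mol; in 110 of the 111 ranked pairs the lower member stays the same; single reaction energies are shifted at least twice as much, 2.0 kcal/mol against 0.3 kcal/mol in the median; whether either level is right in itself, these counts do not say.

This pair's own difference changes by 0.3 kcal/mol between the two settings, within the rule's 0.7 kcal/mol; the ranking is the same both times: the 3-(trifluoromethyl)phenyl member lies lower at B3LYP-D3(BJ)/def2-SVP and at B3LYP-D3(BJ)/def2-TZVP.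

How often such an estimate holds was counted on some computed cases of the class; for further cases it may hold less often.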